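The forecaster had the two drawn molecules, the list of bonds that change, and the method to be used. It had no geometry, no energy and no charge from the calculation itself.

What the drawings show is simple enough. To fix the names, partner A is `[CH2:1]=[CH:5]/[CH:8]=[CH:4]/Cl`, which bears C1, C4, C5 and C8, and partner B is `O=C1[CH:6]=[CH:9]C(=O)C(Br)=C1`, which bears C6 and C9. Partner A is a four-carbon chain with a chlorine at one end, on C4, and a plain methylene end at C1. Partner B is a six-membered ring with two carbonyl groups, a bromine on one of its ring double bonds and nothing but hydrogens on the other, C9-C6. The whole reaction is `Cl/[CH:4]=[CH:8]/[CH:5]=[CH2:1].O=C1C=C(Br)C(=O)[CH:9]=[CH:6]1>>O=C1C=C(Br)C(=O)[C@H:9]2[CH2:1][CH:5]=[CH:8][C@H:4](Cl)[C@@H:6]12`. Two bonds form: C1-C9 is a new bond and C4-C6 is a new bond. Inside the chain, C1-C5 drops to a single bond, C8-C4 drops to a single bond, and the middle link C5-C8 rises to a double bond. In the ring of partner B, C9-C6 drops to a single bond. The reacting atoms form a ring of six at the transition state, and the approach studied is the exo one.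

From that, the forecaster reasoned as follows. It thought that the two carbonyl groups pull electron density out of the double bond of partner B, and that the bromine adds to that pull. The forecaster pictured the chlorine as feeding density into the chain of partner A, so that the methylene end should be the more nucleophilic one. It therefore expected the bond at the methylene end to be tighter at the transition state. The forecaster thought the chlorine would also work against the bond developing at its own carbon, so that this contact should be looser. The forecaster argued that both contacts would still be well away from ordinary single bonds, and it expected a transition state lying early on the path. For the barrier, the forecaster assumed that this pairing should react readily, but it thought that the exo approach would forgo some help from the carbonyl groups. It also expected a price in free energy for bringing two molecules together.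

Now to the optimised structure, starting at the methylene end. The saddle point has C1-C9 measuring 2.16 Å at the transition state, against C1-C9 measuring 1.53 Å at the product end of the path. The blind forecast of 2.15 Å for C1-C9 at the transition state came out 0.01 Å too short, which counts as a hit. At the chlorine-bearing end the same structure shows C4-C6 measuring 2.34 Å, and the finished bond is C4-C6 measuring 1.54 Å at the product end of the path. On that second contact, the blind forecast of 2.45 Å for C4-C6 at the transition state came out 0.11 Å too long, which counts as a hit.

Lengths are one way of asking how far the bonds have come; bond orders are another. A word on terms: by bond order is meant the Wiberg bond order in the IAO basis, by charge the IAO charge, at B3LYP-D3(BJ)/def2-SVP. In the calculation C1-C9 stands at 40% of its change in bond order at the transition state, and C4-C6 stands at 32% of its change in bond order. On average the two forming bonds stand at 36% of their change in bond order. As for where the saddle point lies on the path, the blind forecast that the transition state would be early holds: the transition state is early.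

Some charge moves between the two molecules on the way up: partner A has given up 0.17 e of charge at the transition state, and partner B has taken up 0.17 e of charge at the transition state.

That leaves the energies, and they need a convention: unless something else is named, an energy here is a free energy (low modes after Grimme, 1 M) at ωB97M-V/def2-TZVP on geometries from B3LYP-D3(BJ)/def2-SVP in the gas phase, and a barrier is counted from the separated molecules. Across the whole step the computed balance is a reaction energy of -27.7 kcal/mol in free energy (low modes after Grimme, 1 M) between the separate, relaxed molecules of the two sides at ωB97M-V/def2-TZVP//B3LYP-D3(BJ)/def2-SVP in the gas phase. The climb to the saddle point comes out as a barrier of 31.2 kcal/mol in free energy (low modes after Grimme, 1 M) above the separated molecules at ωB97M-V/def2-TZVP//B3LYP-D3(BJ)/def2-SVP in the gas phase. The blind forecast of 27.0 kcal/mol for the barrier in free energy (low modes after Grimme, 1 M) above the separated molecules at ωB97M-V/def2-TZVP//B3LYP-D3(BJ)/def2-SVP in the gas phase came out 4.2 kcal/mol too low.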